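How close can somebody get to this transition state with nothing but the structures in hand?

Let us begin with what the forecaster had in front of it: the structures, the list of bonds that change, the level of theory and the medium by name, and the question. It saw no number of the calculation, neither an energy nor a distance. So let us read the step the way it did, from left to right: `C[C@@H:8]1[CH:4]=[C:3](F)[CH2:9][S:5]1(=O)=O>>C/[CH:8]=[CH:4]/[C:3](F)=[CH2:9].O=[S:5]=O`.

The reactant `C[C@@H:8]1[CH:4]=[C:3](F)[CH2:9][S:5]1(=O)=O` is a five-membered ring. S5 carries two oxygens and is bonded to C8 and to C9. C8 bears the methyl group, C9 is a methylene carbon, and C3 bears the fluorine. C4 and C3 share the double bond of the ring. On the right stand the diene `[CH2:9]=[C:3](F)/[CH:4]=[CH:8]/C` and sulfur dioxide, `O=[S:5]=O`. Reading across the arrow, C8-S5 and C9-S5 both break. C8-C4 rises to a double bond, C3-C9 rises to a double bond, and C4-C3 drops to a single bond.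

The step drawn here, read from left to right, is a cheletropic loss of sulfur dioxide from a 3-sulfolene to a diene.

Now follow the reasoning as it ran from the structures. The forecaster assumed that both carbon-sulfur bonds would break in the same concerted step. It looked at the two ends of the ring and thought that they should differ. The forecaster reasoned that the methyl group would stabilise the radical-like character developing at C8. That group should also weaken C8-S5 slightly. The forecaster expected both bonds to be stretched at the transition state, C8-S5 more so than C9-S5.

For the barrier, the forecaster reasoned that a fluorine away from the breaking bonds should not raise it much. It reasoned that the substituent effects should leave the barrier near what a ring of this kind would need. The last question was where the transition state would lie along the path. The forecaster expected an endothermic step, since a gas molecule would be lost. It reasoned that the diene would not yet be fully conjugated at the transition state. On those two points the forecaster concluded that the transition state should be late, past the midpoint toward the products.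

With that laid out, we can turn to the calculation. The level is ωB97M-V/def2-TZVP//B3LYP-D3(BJ)/def2-SVP in the gas phase and the energies are given in electronic energy, unless something else is named; a barrier is counted from the reactant at its lowest located minimum.

How do the two sides compare overall? The calculation has a reaction energy in electronic energy between the separate, relaxed molecules of the two sides at ωB97M-V/def2-TZVP//B3LYP-D3(BJ)/def2-SVP in the gas phase that comes to 13.1 kcal/mol. Between them stands a saddle point with a single imaginary frequency of 279i cm-1, and the path runs in one stage. How high is the climb to that saddle point? It comes out as a barrier in electronic energy above the reactant at its lowest located minimum at ωB97M-V/def2-TZVP//B3LYP-D3(BJ)/def2-SVP in the gas phase that comes to 31.2 kcal/mol. The blind forecast of 34.0 kcal/mol for the barrier in electronic energy above the reactant at its lowest located minimum at ωB97M-V/def2-TZVP//B3LYP-D3(BJ)/def2-SVP in the gas phase lies 2.8 kcal/mol over the calculated value.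

Next, the two breaking bonds, one at a time. Take C8-S5. The path opens with C8-S5 at 1.86 Å at the reactant end of the path and comes to C8-S5 at 2.41 Å at the transition state. The forecast of 2.45 Å for C8-S5 is 0.04 Å longer than the calculated value and counts as a hit.

Now the other one. The path opens with C9-S5 at 1.84 Å at the reactant end of the path and comes to C9-S5 at 2.17 Å at the transition state. The forecast of 2.30 Å for C9-S5 is 0.13 Å longer than the calculated value and counts as a hit.

Distances are one view of the saddle point, and bond orders and charges are another. Bond orders are Wiberg bond orders in the IAO basis and charges are IAO charges, at B3LYP-D3(BJ)/def2-SVP. The breaking bonds stand with C8-S5 with a bond order of 0.30 at the transition state and C9-S5 with a bond order of 0.43. The carbon chain of the ring shows C8-C4 with a bond order of 1.37, C3-C9 with a bond order of 1.27 and C4-C3 with a bond order of 1.46.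

What happens to the charges? The sulfur starts as S5 with a charge of 1.90 e at the reactant end of the path and arrives as S5 with a charge of 1.52 e at the transition state. The methyl-bearing carbon starts as C8 with a charge of -0.27 e at the reactant end of the path and arrives as C8 with a charge of -0.12 e at the transition state. The methylene carbon starts as C9 with a charge of -0.47 e at the reactant end of the path and arrives as C9 with a charge of -0.40 e at the transition state.

What does the motion across the saddle point look like? In that motion, of the stretching of the two breaking bonds in the imaginary mode, C8-S5 makes up 42%, and of the stretching of the two breaking bonds in the imaginary mode, C9-S5 makes up 58%.

How far along has each bond come? C8-S5 stands at 59% of its change in bond order at the transition state, and C9-S5 stands at 44% of its change in bond order. The two breaking bonds have made 52% of their change in bond order on average. The step as a whole reaches a synchronicity of 0.86 at the transition state. On the position along the path: the blind forecast that the transition state would be late does not hold: this is a central transition state.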